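Which bonds have to be made and broken in `CC(C)[C:3](=O)[O:4]/[C:6](C)=[CH:8]\[C:9](C)=[N:2]\C>>CC(C)[C:3](=O)[N:2](C)/[C:9](C)=[CH:8]\[C:6](C)=[O:4]`? N2-C3 is the new bond on the product side, and O4-C3 is gone from it.

As drawn, from left to right, this step is a 1,5-shift of an acyl group from oxygen to nitrogen.

What is the molecule on the left? It is an enol ester. O4 links the acyl carbon C3 to the alkene carbon C6, and C3 bears its carbonyl oxygen and an isopropyl group. C6 carries a methyl group and is double-bonded to C8, a carbon with one hydrogen. C8 is joined to C9, which carries a second methyl group and a double bond to the imine nitrogen N2, and N2 bears a third methyl group.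

What is the molecule on the right? It is an amide at N2: that nitrogen now holds the acyl carbon C3, its methyl group and C9. O4 is a ketone oxygen on C6.

How do the bonds between these two ends change? C6-O4 rises to a double bond. C8-C6 drops to a single bond. C9-C8 rises to a double bond. N2-C9 drops to a single bond.

By reaction energy is meant the difference between the reactant and the product, each at its lowest located minimum; the comparison is of electronic energies in the gas phase; the geometries come from B3LYP-D3(BJ)/def2-SVP and stay the same at both levels.

The reaction energy of this step is -11.3 kcal/mol at B3LYP-D3(BJ)/def2-SVP, -9.2 kcal/mol at ωB97M-V/def2-TZVP; the shift is +2.1 kcal/mol.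

For this class (156 counted steps), the shift has its median at +2.6 kcal/mol; +0.7 kcal/mol to +3.4 kcal/mol holds eight of ten; among those counted, this step lies inside that span.

With a further step of this class in hand, the estimate of the reaction energy at ωB97M-V/def2-TZVP is the value at B3LYP-D3(BJ)/def2-SVP plus 2.6 kcal/mol, give or take 1.9 kcal/mol, as far as that span reaches from the median; that margin is on the change of level alone.

Worked on this step, -11.3 kcal/mol plus 2.6 kcal/mol makes -8.7 kcal/mol; the value computed at ωB97M-V/def2-TZVP is -9.2 kcal/mol, a gap of 0.5 kcal/mol, inside the margin.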